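The bonds to be made and broken are named by the atom labels of the reaction as drawn: `C1O[C@H:6]1[C@@H:5]1N[C@@H:7]1[CH3:9]>>C1O[C:6]1=[CH:5]N[CH:7]=[CH2:9].[H][H]`. The steps of its class are taken from two public data sets and computed anew: those in which the same pattern of bonds between the same elements forms, breaks and changes in order. The reactant, `[CH3:9][C@H:7]1N[C@H:5]1[C@H:6]1CO1`, is a single neutral molecule that holds two three-membered rings. One ring consists of a nitrogen, C5 and C7; the nitrogen bears a hydrogen, and C5 and C7 bear one hydrogen each. C7 also carries a methyl group, whose carbon is C9, and H9 is one of the three hydrogens on C9. The other ring consists of an oxygen, C6 and an unlabelled methylene carbon; C6 bears H6 and is joined to C5 by a single bond. C9, C7, C5 and C6 thus stand in a chain, with H9 on one end and H6 on the other. C6, C5 and C7 are stereocentres as drawn.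

Three bonds break. C9-H9 breaks at one end of the chain and C6-H6 breaks at the other, while C7-C5 breaks in the middle and opens the nitrogen ring. H9-H6 forms and makes up the molecule `[H][H]`. In the same step C9-C7 rises to a double bond and C5-C6 rises to a double bond. What is new in `[CH2:9]=[CH:7]N[CH:5]=[C:6]1CO1` is an open chain through the nitrogen, with a terminal double bond at C9 and a double bond from C5 to the oxygen ring, which stays intact. C6 now bears no hydrogen, C5 and C7 bear one each, and C9 bears two. The oxygen, the unlabelled methylene carbon and the nitrogen, with its hydrogen, take part in none of the bond changes. At the saddle point the reacting atoms H9, C9, C7, C5, C6 and H6 form a ring of six atoms.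

On geometries from B3LYP-D3(BJ)/def2-SVP throughout: electronic energies in the gas phase, with barriers from the minimum at the reactant end of the path. -1.9 kcal/mol: by so much this step's barrier moves from B3LYP/def2-SVP, 81.8 kcal/mol, to B3LYP-D3(BJ)/def2-SVP, 79.9 kcal/mol. That move has a median of -1.8 kcal/mol in its class (35 steps computed alike) and runs from -2.5 kcal/mol to -1.2 kcal/mol in eight of ten: this step lies inside that span. For a next step of this class computed alike: add the class's median to the barrier at B3LYP/def2-SVP and allow for 0.7 kcal/mol: in eight of ten or more of these steps the sum lay that near the barrier at B3LYP-D3(BJ)/def2-SVP. On this step itself 81.8 kcal/mol with the median added gives 80.0 kcal/mol, 0.1 kcal/mol from the 79.9 kcal/mol at B3LYP-D3(BJ)/def2-SVP: within that allowance; without the median added the miss is 1.9 kcal/mol; this step is itself among the 35 steps counted.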